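What is meant by the barrier of the step `C[C:4](=[S:9])[O:1][c:3]1cccc(-c2cccc(C#N)c2)c1>>C[C:4]([S:9][c:3]1cccc(-c2cccc(C#N)c2)c1)=[O:1]`, and how far does its value depend on the kind of energy, the level of theory and the medium?

C3-S9 forms and C3-O1 breaks; O1-C4 rises to a double bond and C4-S9 drops to a single bond. C3 is a ring carbon of the aryl group; C4 carries the methyl group and is bonded to both O1 and S9. As drawn, from left to right, this step is a 1,3 shift of an aryl group from oxygen to sulfur in O-aryl thiono compounds.

How high does the saddle point lie above the reactant? Does that number stay put across the kinds of energy, and across levels and media?

Unless something else is named, barriers are counted from the reactant at its lowest located minimum and given in electronic energy, in the gas phase, at ωB97M-V/def2-TZVP//B3LYP-D3(BJ)/def2-SVP. For this step the calculation finds a barrier of 43.4 kcal/mol in electronic energy above the reactant at its lowest located minimum at ωB97M-V/def2-TZVP//B3LYP-D3(BJ)/def2-SVP in the gas phase.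

Zero-point vibration enters next, and the saddle point stands at a barrier of 41.6 kcal/mol in electronic energy with zero-point energy above the reactant at its lowest located minimum at ωB97M-V/def2-TZVP//B3LYP-D3(BJ)/def2-SVP in the gas phase. The enthalpy stage brings a barrier of 41.6 kcal/mol in enthalpy above the reactant at its lowest located minimum at ωB97M-V/def2-TZVP//B3LYP-D3(BJ)/def2-SVP in the gas phase. Passing to free energy, the calculation reaches a barrier of 41.8 kcal/mol in free energy (harmonic, 1 atm) above the reactant at its lowest located minimum at ωB97M-V/def2-TZVP//B3LYP-D3(BJ)/def2-SVP in the gas phase.

The treatment of low modes after Grimme places the entropy of each vibration between that of a harmonic oscillator and that of a free rotor, the closer to the rotor the softer the vibration, and leaves zero-point energy and enthalpy harmonic. With that treatment the saddle point stands at a barrier of 41.7 kcal/mol in free energy (low modes after Grimme, 1 atm) above the reactant at its lowest located minimum at ωB97M-V/def2-TZVP//B3LYP-D3(BJ)/def2-SVP in the gas phase.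

The standard state comes next, with a barrier of 41.8 kcal/mol in free energy (harmonic, 1 M) above the reactant at its lowest located minimum at ωB97M-V/def2-TZVP//B3LYP-D3(BJ)/def2-SVP in the gas phase. The low-mode treatment on that same state has a barrier of 41.7 kcal/mol in free energy (low modes after Grimme, 1 M) above the reactant at its lowest located minimum at ωB97M-V/def2-TZVP//B3LYP-D3(BJ)/def2-SVP in the gas phase.

How far does an exchange of the kind of energy move the barrier at the level of the geometries themselves? At B3LYP-D3(BJ)/def2-SVP in the gas phase, electronic energy with zero-point energy in place of electronic energy lowers the barrier, counted from the reactant at its lowest located minimum, by 1.8 kcal/mol. At B3LYP-D3(BJ)/def2-SVP in the gas phase, free energy (low modes after Grimme, 1 atm) in place of electronic energy lowers the barrier, counted from the reactant at its lowest located minimum, by 1.7 kcal/mol.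

Now the kind of energy stays electronic and the geometries stay fixed, while the method for the energy varies. On the geometries optimised at B3LYP-D3(BJ)/def2-SVP, the saddle point's and those of the minima on both sides, the barrier in electronic energy above the reactant at its lowest located minimum in the gas phase comes to 41.8 kcal/mol at B3LYP-D3(BJ)/def2-SVP, 41.3 kcal/mol at B3LYP/6-31G(d), 43.3 kcal/mol at ωB97X-D/6-311+G(d,p), 45.9 kcal/mol at ωB97X-D/def2-SVP and 43.4 kcal/mol at ωB97M-V/def2-TZVP.

Each of these can be held against the method that produced the geometries. Set against B3LYP-D3(BJ)/def2-SVP, B3LYP/6-31G(d)//B3LYP-D3(BJ)/def2-SVP moves the barrier, counted from the reactant at its lowest located minimum, by 0.5 kcal/mol: the two values count as about the same; both barriers are in electronic energy in the gas phase. Then, set against B3LYP-D3(BJ)/def2-SVP, ωB97X-D/6-311+G(d,p)//B3LYP-D3(BJ)/def2-SVP raises the barrier, counted from the reactant at its lowest located minimum, by 1.5 kcal/mol; both barriers are in electronic energy in the gas phase. Then, set against B3LYP-D3(BJ)/def2-SVP, ωB97X-D/def2-SVP//B3LYP-D3(BJ)/def2-SVP raises the barrier, counted from the reactant at its lowest located minimum, by 4.1 kcal/mol; both barriers are in electronic energy in the gas phase.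

Two solvents remain, each under two continuum models. Going from the gas phase to a conductor-like polarizable continuum model of toluene at B3LYP-D3(BJ)/def2-SVP, in electronic energy, moves the barrier, counted from the reactant at its lowest located minimum, by 0.2 kcal/mol: the two values count as about the same. Likewise, going from the gas phase to the SMD (solvation model based on density) continuum model of toluene at B3LYP-D3(BJ)/def2-SVP, in electronic energy, moves the barrier, counted from the reactant at its lowest located minimum, by 0.1 kcal/mol: the two values count as about the same. For the second solvent, going from the gas phase to a conductor-like polarizable continuum model of acetonitrile at B3LYP-D3(BJ)/def2-SVP, in electronic energy, moves the barrier, counted from the reactant at its lowest located minimum, by 0.3 kcal/mol: the two values count as about the same. Likewise, going from the gas phase to the SMD (solvation model based on density) continuum model of acetonitrile at B3LYP-D3(BJ)/def2-SVP, in electronic energy, moves the barrier, counted from the reactant at its lowest located minimum, by 0.4 kcal/mol: the two values count as about the same.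

Where does the step lead? The step shows a reaction energy that comes to -10.5 kcal/mol in electronic energy between the minima at the two ends of the path at B3LYP-D3(BJ)/def2-SVP in the gas phase. It also has a reaction energy that comes to -11.8 kcal/mol in electronic energy between the minima at the two ends of the path at ωB97M-V/def2-TZVP//B3LYP-D3(BJ)/def2-SVP in the gas phase.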